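At the bench you start from the drawing, and that is all the forecaster had: the structures, the bonds that change, the level and the medium, with no number of the calculation to lean on. The step as drawn is `C[Si](C)(C)[C:2]1=[C:4](C#N)[C@H:7]2O[C@@H:3]1[CH:6]=[CH:9]2>>C[Si](C)(C)[c:2]1[c:4](C#N)[cH:7]o[cH:3]1.[CH:9]#[CH:6]`. In the starting bicycle, C2 carries the trimethylsilyl group and C4 the cyano group, with a double bond between those two carbons. An oxygen bridges C3 and C7, and C6 and C9 form a two-carbon bridge joined by a second double bond. C7-C9 and C3-C6 break, and C6 and C9 leave as acetylene. The step drawn here, read from left to right, is a retro-Diels-Alder loss of an alkyne from a 7-oxanorbornadiene to a furan.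

The forecaster reasoned that forming the furan and releasing the bicyclic framework would drive the step. It reasoned that the triple bond of an unsubstituted acetylene would be the price. The substituents were expected to stay with the furan and do little to lower that cost. The forecaster concluded that the barrier should stand above that of a step expelling an activated alkyne. It judged the two breaking bonds to be carbon-carbon bonds in nearly equivalent surroundings, so the transition state should be nearly synchronous. The forecaster expected electron withdrawal by the cyano group to stretch C7-C9 slightly beyond C3-C6. It pictured a geometry roughly midway between the bicycle and the separated fragments, so the transition state would be central.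

Now the height of the climb. What follows is enthalpy at PBE0-D3(BJ)/def2-TZVP on geometries from B3LYP-D3(BJ)/def2-SVP in the gas phase, with each barrier counted from the minimum at the reactant end of the path, wherever nothing else is named. On the geometries optimised at B3LYP-D3(BJ)/def2-SVP, the saddle point's and those of the minima on both sides, the barrier in enthalpy above the minimum at the reactant end of the path in the gas phase comes to 34.5 kcal/mol at B3LYP-D3(BJ)/def2-SVP, 37.1 kcal/mol at B3LYP/6-31G(d), 36.4 kcal/mol at B3LYP-D3(BJ)/6-31G(d), 39.9 kcal/mol at ωB97X-D/def2-TZVP and 39.1 kcal/mol at PBE0-D3(BJ)/def2-TZVP. The blind forecast of 37.0 kcal/mol for the barrier in enthalpy above the minimum at the reactant end of the path at PBE0-D3(BJ)/def2-TZVP//B3LYP-D3(BJ)/def2-SVP in the gas phase turned out 2.1 kcal/mol too low. For the overall change the calculation gives a 16.6 kcal/mol reaction energy at PBE0-D3(BJ)/def2-TZVP//B3LYP-D3(BJ)/def2-SVP in the gas phase, in enthalpy, between the minima at the two ends of the path.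

Next comes the saddle point, a structure with a single imaginary frequency of 564i cm-1. The first bond to inspect is the one next to the cyano-bearing carbon, and the optimised structures have C7-C9 measuring 1.55 Å at the reactant end of the path and C7-C9 measuring 2.10 Å at the transition state. The forecast of 2.20 Å for C7-C9 turned out 0.10 Å too long, which counts as a hit. On the silyl side, the same structures have C3-C6 measuring 1.55 Å at the reactant end of the path and C3-C6 measuring 2.20 Å at the transition state. The forecast of 2.16 Å for C3-C6 turned out 0.04 Å too short, which counts as a hit. C7-C9 at the transition state, 2.10 Å, is shorter than C3-C6, 2.20 Å. The forecast that C7-C9 would stretch slightly beyond C3-C6 does not hold.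

That leaves the shape of the saddle point, and for this a chemist wants to know how much of each bond is still there. The charges are IAO charges and the bond orders are of Wiberg's kind, in the IAO basis, at B3LYP-D3(BJ)/def2-SVP. The two breaking bonds show a bond order of 0.42 for C7-C9 at the transition state and a bond order of 0.37 for C3-C6. Inside the ring that becomes the furan, the calculation has a bond order of 1.23 for C7-C4, a bond order of 1.32 for C2-C3 and a bond order of 1.42 for C4-C2. The departing pair of carbons has a bond order of 2.48 for C6-C9. C7-C9 makes up 55% of the stretching of the two breaking bonds in the imaginary mode, and C3-C6 makes up 45% of the stretching of the two breaking bonds in the imaginary mode. C7-C9 has covered 57% of the way to its product bond order at the transition state, and C3-C6 has covered 62% of the way to its product bond order. The two breaking bonds have made 60% of their change in bond order on average, and the structure has a synchronicity of 0.95 at the transition state. Along the path the bonds change in one stage. On the look of the saddle point, the blind forecast that the transition state would be central holds: the transition state is central.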